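Look with me at the groups on the reacting atoms in `C[N:1](C)[C:8][CH2:4]C1CCCC1>>C[N:1](C)/[CH:8]=[CH:4]\C1CCCC1`: C8 carries N1, N1 carries two methyl groups, and the neighbouring C4 carries a cyclopentyl group.

As drawn, from left to right, this step is a 1,2-shift of hydrogen in a singlet carbene.

What is the molecule on the left? It is a carbene: C8 has exactly two bonded neighbours, N1 and C4, and no hydrogen. C4 has four neighbours: C8, a ring carbon, H4 and one further hydrogen. The cyclopentyl ring counts five carbons.

And the molecule on the right? It is an enamine, with N1 on one carbon of a carbon-carbon double bond.

Which bonds differ between the two sides? You find C8-H4 as a new bond on the product side. C4-H4 breaks, and it is gone from that side: H4 passes from C4 to C8. C4-C8 rises to a double bond.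

What do you now find at the two carbons on the right? C8 has three neighbours: N1, C4 and the former H4. C4 also has three: C8, the ring carbon and its remaining hydrogen.

Both levels are run on one set of geometries, from B3LYP-D3(BJ)/def2-SVP; the comparison is of electronic energies in the gas phase; reaction energies are differences between the reactant and the product, each at its lowest located minimum.

From M06-2X/def2-TZVP to ωB97M-V/def2-TZVP this step's reaction energy goes from -28.4 kcal/mol to -26.5 kcal/mol: the reaction energy shifts by +1.9 kcal/mol.

Among the 117 steps counted for this class, the same change of level shifts the reaction energy by +2.5 kcal/mol in the median, by +1.8 kcal/mol to +3.1 kcal/mol in eight of ten; among those counted, this step lies inside that span.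

For a further step in this class, add 2.5 kcal/mol to its reaction energy at M06-2X/def2-TZVP to estimate the one at ωB97M-V/def2-TZVP, with a margin of 0.7 kcal/mol, as far as that span reaches from the median; such a margin covers the move from one level to the other and says nothing of the error left at the second.

On this step: -28.4 kcal/mol plus 2.5 kcal/mol gives -25.9 kcal/mol, where ωB97M-V/def2-TZVP gives -26.5 kcal/mol, 0.6 kcal/mol away, inside the margin.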